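`O=[N+]([O-])c1cccc([C:3]([CH:7]=[C:1]=[O:4])=[O:2])c1.C[CH:9]=[O:8]>>C[C@H:9]1[O:2][C:3](c2cccc([N+](=O)[O-])c2)=[CH:7][C:1](=[O:4])[O:8]1`

`c1ccc(O[C:3]([CH:7]=[C:1]=[O:4])=[O:2])cc1.C[CH:9]=[O:8]>>C[C@@H:9]1[O:2][C:3](Oc2ccccc2)=[CH:7][C:1](=[O:4])[O:8]1`

The pair shown is made of two reactions of a single class: from left to right as drawn, a [4+2] cycloaddition of an alpha-oxoketene with a carbonyl compound to a 1,3-dioxin-4-one each time.

Notes for later: both reactions share the same partner and the same chain of reacting atoms. In the 3-nitrophenyl member and in the phenoxy member alike, the left-hand side is two separate molecules. One is the ketene with its side carbonyl: O4 double-bonded to C1, C1 double-bonded to C7, C7 singly bonded to C3, and C3 double-bonded to O2. The other is acetaldehyde, with its carbonyl between C9 and O8 and a methyl group on C9.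

The right-hand side of each is a single molecule, a six-membered ring running O2, C3, C7, C1, O8, C9. Two bonds form: O2-C9 and C1-O8. No pair of bonded atoms comes apart; what is gone is three double bonds. O2-C3 drops to a single bond, C7-C1 drops to a single bond, and C9-O8 drops to a single bond. C3-C7 rises to a double bond.

The changed group is the one on C3. In the 3-nitrophenyl member, C3 carries a benzene ring directly through a ring carbon, with the nitro group further off at the meta position of that ring. In the phenoxy member, C3 carries an oxygen, and that oxygen bears a plain phenyl ring. On both sides of each reaction the group stands right on C3, an atom whose bonds change. On the right-hand side, C3 is the ring atom between O2 and C7.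

Structures are not part of the comparison: reactants and products are the gas-phase ones in both media; the reaction energies compared are electronic ones, from the single level B3LYP-D3(BJ)/def2-SVP; right-hand side less left-hand side, taken between the separate, relaxed molecules of the two sides: that is either member's reaction energy; two reaction energies within 1.0 kcal/mol of each other are too close to call; otherwise the more negative one is named as the lower.

For the reaction energy in the gas phase the calculation returns -33.7 kcal/mol for the 3-nitrophenyl member and -22.0 kcal/mol for the phenoxy member: the 3-nitrophenyl member is lower in reaction energy by 11.7 kcal/mol.

In a conductor-like polarizable continuum model of acetonitrile the reaction energy of the 3-nitrophenyl member is -32.5 kcal/mol and that of the phenoxy member -21.5 kcal/mol; the 3-nitrophenyl member's reaction energy is the lower of the two, by 11.0 kcal/mol.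

The phenoxy member's reaction energy less the 3-nitrophenyl member's equals the energy of an exchange on paper, in which the phenoxy member's reaction runs forwards and the 3-nitrophenyl member's backwards.

The shifts from the gas phase to the conductor-like model of acetonitrile are +1.2 kcal/mol (the 3-nitrophenyl member) and +0.5 kcal/mol (the phenoxy member); the difference reads +11.7 kcal/mol in the gas phase and +11.0 kcal/mol in the conductor-like model of acetonitrile and so changes by 0.7 kcal/mol.

For 824 pairs from 468 reactions of the class, the median sizes are 1.7 kcal/mol for the shift of a reaction energy and 0.5 kcal/mol for the change of a difference; in eight pairs out of ten the change stays at 1.1 kcal/mol or less; a lower member can be named in the gas phase in 551 pairs: in the conductor-like model of acetonitrile the same member is lower in 502, the other in 1, and the call is too close in 48; that count includes this pair.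

If the pair is a new one of this class, the difference in the conductor-like model of acetonitrile can be put equal to the one in the gas phase, a rule that is off by 1.1 kcal/mol or less eight times out of ten; the ranking is kept in 502 of 551 ranked pairs; single reaction energies are shifted at least twice as much, 1.7 kcal/mol against 0.5 kcal/mol in the median; what is measured is the change of medium, not the error of the continuum model.

In this pair the difference changes by 0.7 kcal/mol, within the rule's 1.1 kcal/mol; in the gas phase as in the conductor-like model of acetonitrile, the lower reaction energy belongs to the 3-nitrophenyl member.

How often such an estimate holds was counted on some computed cases of the class; for further cases it may hold less often.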